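Consider the step `C/[C:5](=[N:9]/O)[CH2:8][O:4][CH3:6]>>[O:4]=[CH2:6].C[C:5]([NH:9]O)=[CH2:8]`. How high is the barrier above the reactant, and where does the transition state lie between the two sides? Give the answer in the following convention. Bond orders (Wiberg, IAO basis) and IAO charges are ours, at B3LYP-D3(BJ)/def2-SVP on the geometries of the data set of Grambow, Pattanaik and Green, as is any energy named at that level. The saddle point and the energies at ωB97X-D3/def2-TZVP are that set's own: electronic energies in the gas phase, each side as the set optimised it, the molecules of a side together as one complex. The set checked that the motion of the imaginary mode fits the bonds that change, and it reports no path followed down from the saddle point.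

What do the drawn structures say? In the reactant `C/[C:5](=[N:9]/O)[CH2:8][O:4][CH3:6]`, the ether oxygen O4 links the methyl carbon C6 and the methylene carbon C8, and C8 is bonded to C5, which is doubly bonded to N9. On the product side stand `[O:4]=[CH2:6]` and `C[C:5]([NH:9]O)=[CH2:8]`.

Which bonds change? C6-H6 breaks, O4-C8 breaks, and N9-H6 forms. C6-O4 rises to a double bond, C8-C5 rises to a double bond, and C5-N9 drops to a single bond. The atoms H6, C6, O4, C8, C5 and N9 make up a ring of six atoms at the transition state.

Where does H6 sit between its two partners? The optimised saddle point has C6-H6 at 1.35 Å at the transition state and N9-H6 at 1.31 Å. In bond order, C6-H6 and N9-H6 are about equally far along at the transition state.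

How far has the carbon-oxygen cleavage come? The computed geometry shows O4-C8 at 1.98 Å at the transition state, and O4-C8 stands at 60% of its change in bond order.

What of the three bonds of the ring that only change their order? The analysis yields a bond order of 1.41 for C6-O4, a bond order of 1.44 for C8-C5 and a bond order of 1.32 for C5-N9.

What kind of transition state is this overall? On the shares of change, the three forming and breaking bonds have made 54% of their change in bond order on average, and this is a central transition state.

How high is the climb? The calculation finds a 65.9 kcal/mol barrier above the reactant.

How do the two sides compare in energy? The computed balance is a reaction energy of 15.7 kcal/mol.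

And the way back? For the reverse reaction there is a reverse barrier of 50.1 kcal/mol above the products' complex.

The answer: a barrier of 65.9 kcal/mol above the reactant at ωB97X-D3/def2-TZVP; a central transition state.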